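How high is the barrier for `CC(C)[C@@H:3]1[C:7](=O)[CH:6]=[C:2]1C(F)(F)F>>CC(C)/[CH:3]=[C:2](/C(F)(F)F)[CH:6]=[C:7]=O`, and what does its transition state look like?

With these structures in view, the forecaster reasoned that the four-membered ring should open more readily than the ring of a plain cyclobutene. Hold the drawing beside that thought. The ring holds four carbons: C3, C7, C6 and C2. C3 bears the isopropyl group and one hydrogen, C7 is the carbonyl carbon, C6 bears one hydrogen and C2 bears the trifluoromethyl group. C7-C3 is the bond that breaks. C2-C3 rises to a double bond, C7-C6 rises to a double bond and C6-C2 drops to a single bond, so the open chain ends in the ketene at C7.

As drawn, from left to right, this step is an electrocyclic ring opening of a cyclobutenone to a vinylketene.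

Now follow the reasoning one point at a time. The forecaster argued that the ketene on the product side should gain from conjugation with the new alkene. It reasoned that this should ease the barrier as well. The forecaster expected the isopropyl group on C3 to help by stabilising the partial positive character that should develop there as the breaking bond polarised. The forecaster judged that the trifluoromethyl group on C2 would slightly destabilise the transition state, and it reasoned that the group would be too remote from the breaking bond to do much. From these points the forecaster inferred a single figure for the barrier. The forecaster assumed that the breaking bond in an opening of this kind would be stretched by a set share beyond its equilibrium length, and it inferred a distance for C7-C3 from that. The forecaster concluded that the transition state would be central.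

Let us take these one by one. The level is ωB97M-V/def2-TZVP//B3LYP-D3(BJ)/def2-SVP in the gas phase and the energies are given in electronic energy, unless something else is named; a barrier is counted from the minimum at the reactant end of the path.

Begin with the height of the climb. The calculation arrives at a 31.4 kcal/mol barrier in electronic energy above the minimum at the reactant end of the path at ωB97M-V/def2-TZVP//B3LYP-D3(BJ)/def2-SVP in the gas phase. The blind forecast of 28.0 kcal/mol for the barrier in electronic energy above the minimum at the reactant end of the path at ωB97M-V/def2-TZVP//B3LYP-D3(BJ)/def2-SVP in the gas phase lies 3.4 kcal/mol under the calculated value.

The step as a whole carries a -4.3 kcal/mol reaction energy in electronic energy between the minima at the two ends of the path at ωB97M-V/def2-TZVP//B3LYP-D3(BJ)/def2-SVP in the gas phase. And what of the route between the two ends? The path has a single stage.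

Now the breaking bond. In the optimised structures it goes from a C7-C3 distance of 1.57 Å at the reactant end of the path to a C7-C3 distance of 2.14 Å at the transition state. The forecast of 2.08 Å for C7-C3 is 0.06 Å shorter than the calculated value and counts as a hit.

To judge the look of the transition state we need the bonds themselves, and here the bond orders are of Wiberg's kind, in the IAO basis and the charges are IAO charges, at B3LYP-D3(BJ)/def2-SVP. Take the breaking bond on its own once more: the calculation has C7-C3 with a bond order of 0.41 at the transition state. C7-C3 has covered 58% of the way to its product bond order. The three other changing bonds stand as C7-C6 with a bond order of 1.33, C2-C3 with a bond order of 1.32 and C6-C2 with a bond order of 1.40. Those numbers bring us to your second question. The blind forecast that the transition state would be central holds: the transition state is central.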